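The bonds to be made and broken in this step carry their atom labels in the reaction as drawn, `C[c:3]1[c:4](O)o[cH:1][cH:5]1>>C[C:3]1=[CH:5][CH:1]2O[C:4]21O`. By its class are meant the steps of two public data sets, computed anew, that share its pattern of bonds formed, broken and changed in order between the same elements.

The reactant is a furan: a five-membered ring of one oxygen and four carbons. The ring oxygen is bonded to C4 and to C1, C3 is joined to C4, C5 is joined to C1, and C3 and C5 are joined to each other. C4 bears a hydroxyl group, C3 bears a methyl group, and C1 and C5 bear one hydrogen each. Written with localised double bonds, the ring has one at C4-C3 and one at C1-C5, with C3-C5 as the single bond between them.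

One bond has to be made: C4-C1 forms, joining the two carbons that are attached to the ring oxygen. Nothing is broken outright. C4-C3 drops to a single bond, C1-C5 drops to a single bond, and C3-C5 rises to a double bond.

The product is a bicyclic isomer of the reactant. The new bond is shared by a four-membered carbon ring and a three-membered ring that contains the oxygen. C4 now bears the hydroxyl group, the oxygen, C1 and C3; C1 bears its hydrogen, the oxygen, C4 and C5. The methyl group on C3 and the hydrogen on C5 stand on the carbons of the new double bond.

Both barriers are electronic energies in the gas phase, counted from the minimum at the reactant end of the path, on geometries from B3LYP-D3(BJ)/def2-SVP. This step's barrier reads 92.8 kcal/mol at M06-2X/def2-TZVP and 91.1 kcal/mol at ωB97M-V/def2-TZVP, a move by -1.7 kcal/mol. The class's own record, 59 steps computed alike: a median move of -1.2 kcal/mol, eight of ten from -2.1 kcal/mol to -0.6 kcal/mol: this step lies inside that span. For a next step of this class computed alike: add the class's median to the barrier at M06-2X/def2-TZVP and allow for 0.9 kcal/mol: in eight of ten or more of these steps the sum lay that near the barrier at ωB97M-V/def2-TZVP. For this step the sum is 91.6 kcal/mol and the barrier at ωB97M-V/def2-TZVP 91.1 kcal/mol: 0.5 kcal/mol apart, within the allowance; with nothing added the two barriers lie 1.7 kcal/mol apart; this step is one of the 59 steps counted.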